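How high is the barrier of the step `CC(=O)[N-:2]/[N+:3](C)=[N:7]/C.c1ccc([C:8]#[CH:6])nc1>>CC(=O)[N:2]1[N:3](C)[N:7](C)[CH:6]=[C:8]1c1ccccn1`, and what does its transition state look like?

Seeing the two structures, the forecaster thought of an open dipole of three nitrogens closing onto a terminal alkyne. The step drawn here, read from left to right, is a 1,3-dipolar cycloaddition of an azimine to an alkyne. Partner A is `C/[N:7]=[N+:3](\C)[N-:2]C(C)=O`, which bears N2, N3 and N7, and partner B is `[CH:6]#[C:8]c1ccccn1`, which bears C6 and C8. In partner A, N2 carries the acetyl group and the formal negative charge, N3 carries a methyl group and the formal positive charge, and N7 carries a methyl group. In partner B, C8 carries the pyridine ring and C6 is the terminal carbon. N7-C6 and N2-C8 form, N7-N3 drops to a single bond, and the triple bond between C6 and C8 becomes the double bond of the ring of five atoms in `CC(=O)N1C(c2ccccn2)=CN(C)N1C`.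

The forecaster reasoned that two alkyl groups and one acyl group should make partner A more electron-rich and higher in energy than a simple azide. It reasoned that the acetyl group should temper this by pulling density out of N2. It expected the pyridine ring to make partner B somewhat electron-poor, which should suit a high-lying frontier orbital of the dipole. A barrier below that of an azide should follow from this. The forecaster argued that exchanging two pi bonds for two sigma bonds should release much energy, and that the transition state should therefore come early. It expected N2-C8 to lag, since the acylated nitrogen should have to reach the carbon that carries the pyridine ring. It expected N7-C6, at the terminal carbon, to be the shorter of the two at the transition state.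

In the calculation, the path runs in one stage. The optimised saddle point has N7-C6 at 1.96 Å at the transition state, and the forecast of 2.15 Å for N7-C6 was 0.19 Å too long. At the other end of the dipole it has N2-C8 at 2.42 Å. The forecast of 2.32 Å for N2-C8 was 0.10 Å too short, which counts as a hit. For scale, the path ends with N7-C6 at 1.40 Å at the product end of the path and N2-C8 at 1.43 Å.

How far have the bonds come at that point? By bond order is meant the Wiberg bond order in the IAO basis, by charge the IAO charge, at B3LYP-D3(BJ)/def2-SVP. The saddle point carries a bond order of 0.42 for N7-C6 at the transition state and a bond order of 0.19 for N2-C8. The bonds of the old framework stand at a bond order of 1.33 for N7-N3, a bond order of 2.42 for C6-C8 and a bond order of 1.28 for N3-N2. Counted as progress, N7-C6 has made 38% of its change in bond order, and N2-C8 has made 19% of its change in bond order. Along the path N2-C8 lags behind N7-C6, with a synchronicity of 0.66 at the transition state. On average the two forming bonds stand at 28% of their change in bond order at the transition state. The blind forecast that the transition state would be early holds: the saddle point is early.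

As for the flow of charge between the partners, partner A has given up 0.05 e of charge at the transition state, and partner B has taken up 0.05 e of charge at the transition state. N2 shows a charge of -0.34 e on N2 at the reactant end of the path beside a charge of -0.26 e on N2 at the transition state. Between the orbitals of the two partners, the gap from the HOMO of partner A to the LUMO of partner B at B3LYP-D3(BJ)/def2-SVP, 5.0 eV, and the gap from the HOMO of partner B to the LUMO of partner A at B3LYP-D3(BJ)/def2-SVP, 4.8 eV, are about the same.

What remains is the energy. Barriers are counted from the separated molecules; unless something else is named they are given in electronic energy, in the gas phase, at ωB97M-V/def2-TZVP//B3LYP-D3(BJ)/def2-SVP. The whole step comes with a -67.2 kcal/mol reaction energy in electronic energy between the separate, relaxed molecules of the two sides at ωB97M-V/def2-TZVP//B3LYP-D3(BJ)/def2-SVP in the gas phase. The climb to the saddle point comes out as a 12.3 kcal/mol barrier in electronic energy above the separated molecules at ωB97M-V/def2-TZVP//B3LYP-D3(BJ)/def2-SVP in the gas phase. The blind forecast of 20.0 kcal/mol for the barrier in electronic energy above the separated molecules at ωB97M-V/def2-TZVP//B3LYP-D3(BJ)/def2-SVP in the gas phase was 7.7 kcal/mol too high.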